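`CN(C)C(=O)[C@@H:1]([CH3:4])[S@@:8](C)=[O:7]`

Straight from the drawing: the reacting carbon C1 bears the dimethylamide carbonyl group, one hydrogen, the methyl carbon C4 and the sulfur S8, and S8 bears a methyl group and the oxygen O7: `CN(C)C(=O)[C@@H:1]([CH3:4])[S@@:8](C)=[O:7]>>CN(C)C(=O)[CH:1]=[CH2:4].C[S:8][OH:7]`. The step drawn here, read from left to right, is a sulfoxide syn elimination.

The starting molecule is a propanamide chain with the sulfinyl group on the carbon next to the carbonyl. C1 is that carbon and C4 is the end of the chain. C1 and S8 are both drawn as stereocentres, each with a set configuration, and the products carry none. The amide nitrogen with its two methyl groups, the carbonyl carbon and the methyl group on sulfur see no bond change as drawn. C4 holds three hydrogens, and H4 is the one that travels. O7 is the atom that receives it. One molecule goes in and two come out.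

H4-C4 breaks and H4-O7 forms, which carries H4 from carbon to oxygen. C1-S8 breaks, which separates the sulfur from the carbon chain. C4-C1 rises to a double bond, and S8-O7 drops to a single bond.

New in the products: a carbon-carbon double bond in the dimethylamide of acrylic acid, where C1 now bears the carbonyl group and one hydrogen and C4 is a methylene end; and methanesulfenic acid, where O7 bears the former H4 and stays on S8, and S8 keeps its methyl group.

On geometries from B3LYP-D3(BJ)/def2-SVP throughout: electronic energies in the gas phase, with barriers from the reactant at its lowest located minimum. This step's barrier reads 25.4 kcal/mol at B3LYP-D3(BJ)/def2-SVP and 37.3 kcal/mol at ωB97M-V/def2-TZVP, a move by +11.9 kcal/mol. That move has a median of +12.1 kcal/mol in its class (48 steps computed alike) and runs from +10.3 kcal/mol to +13.9 kcal/mol in eight of ten: this step lies inside that span. Add the class's median to a barrier at B3LYP-D3(BJ)/def2-SVP: in eight of ten or more of these steps the sum lay within 1.8 kcal/mol of the barrier at ωB97M-V/def2-TZVP; on a next step of the class allow for as much. This step's own sum, 37.5 kcal/mol, misses its barrier at ωB97M-V/def2-TZVP by 0.2 kcal/mol: within the allowance; with nothing added the two barriers lie 11.9 kcal/mol apart; this step is itself among the 48 steps counted.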